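How high is the barrier of the step `[CH:4]#[N+:2][CH2-:8].CC(C)(C)[C:9]#[C:1]C>>CC(C)(C)[C:9]1=[C:1](C)[CH2:8][N:2]=[CH:4]1`, and what do its forming bonds and its transition state look like?

Seeing these structures, the forecaster reasoned that the methylene carbon C8 should be the strongly nucleophilic end of the dipole and the methine carbon C4 its electrophilic end, a premise that is probably mistaken, since in the usual picture of this dipole the nucleophilic end is C4. As drawn, from left to right, this step is a 1,3-dipolar cycloaddition of a nitrile ylide to an alkyne. Partner A is `[CH:4]#[N+:2][CH2-:8]`, which bears N2, C4 and C8, and partner B is `C[C:1]#[C:9]C(C)(C)C`, which bears C1 and C9. Two bonds form, C4-C9 and C8-C1. The product is a five-membered ring holding one nitrogen atom. Partner B carries a methyl group on C1 and a tert-butyl group on C9.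

The forecaster reasoned that with only alkyl groups on partner B nothing would make the two new bonds strongly unequal. It expected the tert-butyl group to get in the way at C9, so that C4-C9 should be the longer partial bond at the transition state, while C8-C1 should be the shorter one with C8 attacking C1. The forecaster thought that partner A should be a reactive dipole that adds readily, and that the alkyl groups of partner B should raise the barrier somewhat. The forecaster argued that forming two sigma bonds from a reactive dipole should release much energy, so the transition state should come early.

Turning to the calculation, what follows is electronic energy at ωB97M-V/def2-TZVP on geometries from B3LYP-D3(BJ)/def2-SVP in the gas phase wherever nothing else is named, with each barrier counted from the complex of the two partners. The step as a whole comes with a -87.1 kcal/mol reaction energy in electronic energy between the minima at the two ends of the path at ωB97M-V/def2-TZVP//B3LYP-D3(BJ)/def2-SVP in the gas phase. The calculation then gives a barrier of 15.2 kcal/mol in electronic energy above the complex of the two partners at ωB97M-V/def2-TZVP//B3LYP-D3(BJ)/def2-SVP in the gas phase. The blind forecast of 11.0 kcal/mol for the barrier in electronic energy above the complex of the two partners at ωB97M-V/def2-TZVP//B3LYP-D3(BJ)/def2-SVP in the gas phase came out 4.2 kcal/mol too low. Along the path the bonds change in one stage.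

Next come the partial bonds at the saddle point. The optimised structure has C4-C9 measuring 2.51 Å at the transition state. The forecast of 2.45 Å for C4-C9 came out 0.06 Å too short, which counts as a hit. The other forming bond is C8-C1 measuring 2.42 Å. The forecast of 2.25 Å for C8-C1 came out 0.17 Å too short. The ring closes with C4-C9 measuring 1.48 Å at the product end of the path and C8-C1 measuring 1.51 Å.

For the electrons, the bond orders are of Wiberg's kind, in the IAO basis and the charges are IAO charges, at B3LYP-D3(BJ)/def2-SVP. On the frontier orbitals, the gap from the HOMO of partner B to the LUMO of partner A at B3LYP-D3(BJ)/def2-SVP, 6.3 eV, is smaller than the gap from the HOMO of partner A to the LUMO of partner B at B3LYP-D3(BJ)/def2-SVP, 7.2 eV. Between the two partners, partner A has given up 0.07 e of charge at the transition state, and partner B has taken up 0.07 e of charge at the transition state.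

How far have the new bonds come at the saddle point? The structure there has C4-C9 with a bond order of 0.20 at the transition state and C8-C1 with a bond order of 0.22. Inside the two partners it holds C9-C1 with a bond order of 2.57 and N2-C8 with a bond order of 1.47. The two forming bonds have made 20% of their change in bond order on average, with a synchronicity of 0.93 at the transition state. C8-C1 and C4-C9 are about equally far along at the transition state. The blind forecast that the transition state would be early holds: the saddle point is early.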